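`[H]/[N:6]=[C:2](\[OH:3])[C:5](C)=[C:1]=C`

How far does the barrier of this hydroxyl migration differ between two kinds of calculation on one set of geometries, does the step go with its class, and what allowance does a next step of that class need? On C2 stand a hydroxyl group, through O3, and an imine nitrogen, N6, which bears one hydrogen; the neighbouring C5 bears a methyl group and is doubly bonded to C1, the middle carbon of an allene that ends in a methylene group: `[H]/[N:6]=[C:2](\[OH:3])[C:5](C)=[C:1]=C>>C=[C:1]([OH:3])[C:5](C)=[C:2]=[NH:6]`. In this step a carbon-oxygen bond forms, a carbon-oxygen bond breaks, a carbon-carbon single bond becomes a double bond and a carbon-carbon double bond becomes a single bond; the steps of its class, steps that start from one molecule, taken from two public data sets and computed anew, all share this pattern of bonds between the same elements. In the steps of one class the same bonds change and the same ones share an atom; the members have at most 10 non-hydrogen atoms. C1 bears no hydrogen and no group beyond its two double bonds, to C5 and to the methylene carbon. The hydroxyl group passes from C2 to C1: the O3-C1 bond forms and the C2-O3 bond breaks. C5-C1 drops to a single bond and C2-C5 rises to a double bond. At the saddle point O3, C1, C5 and C2 form a ring of four atoms, with N6 outside it. The product is new in two places: C2, now free of oxygen, bears double bonds to C5 and N6, a ketenimine, and C1 bears the hydroxyl group beside its double bond to the methylene carbon, an enol. Gas phase, electronic energies, barriers from the minimum at the reactant end of the path; the geometries come from B3LYP-D3(BJ)/def2-SVP. This step's barrier is 51.9 kcal/mol at B3LYP-D3(BJ)/def2-SVP and 53.2 kcal/mol at ωB97M-V/def2-TZVP: it moves by +1.3 kcal/mol. The 302 steps of its class computed alike show +0.7 kcal/mol in the median for that change, eight of ten between -1.5 kcal/mol and +4.4 kcal/mol: this step lies inside that span. A median move of +0.7 kcal/mol is less than the scatter around it: the allowance counts for more than the median; take the barrier at B3LYP-D3(BJ)/def2-SVP of a next step computed alike and add the median of its class; the barrier at ωB97M-V/def2-TZVP should lie within 3.7 kcal/mol of that: the sum lay that near in eight of ten or more of the steps counted. Taken as it is, this step's barrier at B3LYP-D3(BJ)/def2-SVP misses the one at ωB97M-V/def2-TZVP by 1.3 kcal/mol; the class's median added gives a sum of 52.6 kcal/mol, 0.6 kcal/mol away: within the allowance. This step belongs to the 302 steps counted.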